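`C[C:2](C)=[CH:3][CH2:6][O:8][S@@:9](=O)c1ccc(C#N)cc1`

Find the bond to be made, C2-S9, and the bond to be broken, C6-O8, in this reaction: `C[C:2](C)=[CH:3][CH2:6][O:8][S@@:9](=O)c1ccc(C#N)cc1>>C[C:2](C)([CH:3]=[CH2:6])[S:9](=O)(c1ccc(C#N)cc1)=[O:8]`. As drawn, from left to right, this step is a [2,3] rearrangement of an allyl sulfinate to an allyl sulfone.

What do you have on the left? C2 carries two methyl groups and is joined by a double bond to C3, which bears one hydrogen. C3 is bonded to C6, a methylene carbon, and C6 holds O8. That oxygen links the carbon chain to S9. What does the sulfur carry? It has O8, a second oxygen joined by a double bond, and a benzene ring with a cyano group para to the sulfur. S9 is drawn as a stereocentre, with its configuration given in the structure.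

And on the right? You now have a sulfone, in which S9 holds two oxygens, each by a double bond, along with the cyanophenyl ring and C2. The new bond C2-S9 joins the sulfur to the carbon with the two methyl groups, and C2 has C3 as its remaining partner. With C6-O8 gone, C6 is a methylene end, and C3 and C6 make up a vinyl group on C2. The right-hand structure has no stereocentre at S9.

What else changes in the drawing? C2-C3 drops to a single bond, C3-C6 rises to a double bond, and O8-S9 rises to a double bond. Where does the sulfur stand on the three-carbon chain? On the left it is tied through O8 to C6, at one end of the chain; on the right it sits directly on C2, at the other end.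

The energies are electronic, in the gas phase; reaction energies are differences between the reactant and the product, each at its lowest located minimum; the geometries come from B3LYP-D3(BJ)/def2-SVP and stay the same at both levels. For this step the calculation gives a reaction energy of -8.7 kcal/mol at M06-2X/def2-TZVP and of -10.7 kcal/mol at ωB97M-V/def2-TZVP: the reaction energy shifts by -2.0 kcal/mol. In this class, with 98 steps counted, the shift has its median at -2.1 kcal/mol; -2.4 kcal/mol to -1.8 kcal/mol holds eight of ten; this step, one of those counted, lies inside that span. For a further step in this class, take 2.1 kcal/mol off the value at M06-2X/def2-TZVP, and the result estimates that step's reaction energy at ωB97M-V/def2-TZVP; 0.3 kcal/mol is the margin, as far as that span reaches from the median; such a margin covers the move from one level to the other and says nothing of the error left at the second. Worked on this step, -8.7 kcal/mol less 2.1 kcal/mol makes -10.8 kcal/mol, against -10.7 kcal/mol at ωB97M-V/def2-TZVP, a gap of 0.1 kcal/mol, inside the margin; the rule aside, 2.0 kcal/mol separates the value at M06-2X/def2-TZVP from the value at ωB97M-V/def2-TZVP.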